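Student: Which bonds change in this step, and what is each molecule on the two sides of the arrow?

Tutor: Start with the groups at the reacting atoms of `C[C@@H]1[C@@H](C)[C@H:6]2[CH:5]=[N:2][C@:3]1(C)[N:8]=[N:7]2>>C[C@@H]1[C@@H](C)[CH:6]=[CH:5][N:2]=[C:3]1C.[N:7]#[N:8]`: C3 carries a methyl group, C6 carries a hydrogen, and each of these two carbons is bonded to a ring carbon that bears a methyl group of its own. As drawn, from left to right, this step is a retro-Diels-Alder loss of dinitrogen from the bicyclic adduct of an azine and an alkene.

The reactant, `C[C@@H]1[C@@H](C)[C@:3]2(C)[N:2]=[CH:5][C@H:6]1[N:7]=[N:8]2`, has C3 and C6 as its bridgeheads, joined by three bridges of two atoms each. One bridge is N8 and N7, doubly bonded to each other, with N8 on C3 and N7 on C6. Another is N2 and C5, also doubly bonded, with N2 on C3 and C5, which carries a hydrogen, on C6. The remaining bridge is the pair of ring carbons with the methyl groups. On the product side stand two molecules. One, `C[C:3]1=[N:2][CH:5]=[CH:6][C@H](C)[C@H]1C`, is a six-membered ring of five carbons and one nitrogen. The other, `[N:7]#[N:8]`, is dinitrogen. C3-N8 breaks, and N7-C6 breaks. No atom takes a new partner. N8-N7 rises to a triple bond, C3-N2 rises to a double bond, C6-C5 rises to a double bond, and C5-N2 drops to a single bond.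

By reaction energy is meant the difference between the separate, relaxed molecules of the two sides; all energies are electronic energies in the gas phase; the geometries come from B3LYP-D3(BJ)/def2-SVP and stay the same at both levels. For this step the calculation gives a reaction energy of -31.5 kcal/mol at B3LYP-D3(BJ)/def2-SVP and of -34.5 kcal/mol at ωB97M-V/def2-TZVP: the reaction energy shifts by -3.0 kcal/mol. Over 538 counted steps of this class, the same change of level shifts the reaction energy by -3.1 kcal/mol in the median, by -3.6 kcal/mol to -2.4 kcal/mol in eight of ten; this step, one of those counted, lies inside that span. As to a further step of the class, the class's rule gives its reaction energy at ωB97M-V/def2-TZVP as the one at B3LYP-D3(BJ)/def2-SVP less 3.1 kcal/mol, give or take 0.7 kcal/mol (how far the span above reaches from its median); the margin is on the shift between the two levels alone, not on how accurate either level is. This step by the rule: -31.5 kcal/mol less 3.1 kcal/mol comes to -34.6 kcal/mol, where ωB97M-V/def2-TZVP gives -34.5 kcal/mol, 0.1 kcal/mol away, inside the margin.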